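Notes on this one step, drawn as `O=C(N(c1[c:8]c(ccc1N)Cl)C[CH:6]=[CH2:5])Nc1cccc(C(F)(F)F)c1>>C(Nc1cccc(c1)C(F)(F)F)(N1C[C@@H:6]([c:8]2c(ccc(c21)N)Cl)[CH2:5])=O`.

In the reactant, C8 is a ring carbon with an open valence. One of its ring neighbours bears a chlorine atom. The other bears a nitrogen, and the amino group sits on the next ring carbon beyond that nitrogen. The nitrogen also carries the allyl group and a carbonyl group, and the carbonyl links on through a second nitrogen to a phenyl ring with a trifluoromethyl group. In the allyl group, C6 is the inner alkene carbon, bearing the methylene attached to the nitrogen, and C5 is the terminal methylene.

In kind, the step is a five-membered ring closure by an aryl radical onto an allyl group.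

Comparing the two drawings: C6-C8 forms and C5-C6 becomes single. No bond breaks as drawn. In the product, the open valence sits on C5, a methylene outside the new ring.

How far apart are C6 and C8 in the transition state, and how long is C5-C6 there? In the reactant, the alkene has C5-C6 of length 1.32 Å at the start of the path. The transition state has a C5-C6 distance of 1.34 Å in the transition structure and C6-C8 at 2.36 Å at the transition state. The product has a C5-C6 distance of 1.49 Å at the end of the path and C6-C8 at 1.52 Å in the path's last minimum.

Now the energies: how high does the barrier lie, and where does the step finish? For these numbers, barriers start from the starting minimum, as gas-phase electronic energy. OrbMol v2 (a neural network potential) gave coordinates and energies. The climb comes out as a 3.2 kcal/mol barrier. For the step as a whole, the computation gives a -35.0 kcal/mol reaction energy between the path's two minima. One initial conformer underlies the barrier. The potential was fitted to ωB97M-V with def2-TZVPD.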